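In `[N-:1]=[N+:8]=[O:9].COC(=O)CC[C:6]#[CH:3]>>COC(=O)CC[c:6]1[o:9][n:8][n:1][cH:3]1`, C6 carries a chain of two methylene groups that ends in the ester group, and C3 carries a hydrogen. Nitrous oxide brings no substituent: N1 and O9 are its two ends, and N8 stands between them.

The step drawn here, read from left to right, is a 1,3-dipolar cycloaddition of nitrous oxide to an alkyne.

The drawing has O9-C6 and N1-C3 as new bonds, and a five-membered ring closes through O9, N8, N1, C3 and C6.

How hard should this addition be? The forecaster judged that nitrous oxide was a reluctant dipole. It expected a heavy cost for bending the linear molecule. The forecaster reasoned that the ester group would do nothing for the triple bond across its two methylene carbons. The alkyne should also pay a penalty for bending. From these costs the forecaster inferred its figure for the barrier.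

And how much energy should the step release? The forecaster expected the weak oxygen-nitrogen bond of the ring to hold the gain back. It reasoned that the energy-rich dipole should still carry the step clearly downhill.

So how high is the saddle point? What follows is electronic energy at ωB97M-V/def2-TZVP on geometries from B3LYP-D3(BJ)/def2-SVP in the gas phase, with each barrier counted from the separated molecules, wherever nothing else is named. The calculation gives a barrier of 28.4 kcal/mol above the separated molecules, in electronic energy at ωB97M-V/def2-TZVP//B3LYP-D3(BJ)/def2-SVP in the gas phase. The blind forecast of 31.0 kcal/mol for the barrier in electronic energy above the separated molecules at ωB97M-V/def2-TZVP//B3LYP-D3(BJ)/def2-SVP in the gas phase turned out 2.6 kcal/mol too high.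

What happens to that barrier once the molecules vibrate? Zero-point energy is the vibrational energy that a molecule keeps even at absolute zero. With it included, the saddle point stands at a barrier of 29.2 kcal/mol above the separated molecules, in electronic energy with zero-point energy at ωB97M-V/def2-TZVP//B3LYP-D3(BJ)/def2-SVP in the gas phase. Next in line, enthalpy gives a barrier of 28.5 kcal/mol above the separated molecules, in enthalpy at ωB97M-V/def2-TZVP//B3LYP-D3(BJ)/def2-SVP in the gas phase.

And with free energy? This kind of energy brings a barrier of 39.4 kcal/mol above the separated molecules, in free energy (harmonic, 1 atm) at ωB97M-V/def2-TZVP//B3LYP-D3(BJ)/def2-SVP in the gas phase. The barrier, counted from the separated molecules, rises by 11.0 kcal/mol when free energy (harmonic, 1 atm) takes the place of electronic energy at B3LYP-D3(BJ)/def2-SVP in the gas phase. The treatment of low modes after Grimme gives a barrier of 40.1 kcal/mol above the separated molecules, in free energy (low modes after Grimme, 1 atm) at ωB97M-V/def2-TZVP//B3LYP-D3(BJ)/def2-SVP in the gas phase. The standard state is the last choice, and the harmonic treatment then comes to a barrier of 37.5 kcal/mol above the separated molecules, in free energy (harmonic, 1 M) at ωB97M-V/def2-TZVP//B3LYP-D3(BJ)/def2-SVP in the gas phase. The low-mode treatment on that same standard state comes to a barrier of 38.2 kcal/mol above the separated molecules, in free energy (low modes after Grimme, 1 M) at ωB97M-V/def2-TZVP//B3LYP-D3(BJ)/def2-SVP in the gas phase.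

What if the structures stay and the level changes? Keeping the structures of the saddle point and of the minima on both sides as B3LYP-D3(BJ)/def2-SVP gave them, the barrier in electronic energy above the separated molecules in the gas phase is 22.9 kcal/mol at B3LYP-D3(BJ)/def2-SVP, 28.7 kcal/mol at M06-2X/6-311+G(d,p), 26.7 kcal/mol at M06-2X/6-31G(d), 31.1 kcal/mol at ωB97X-D/def2-TZVP and 28.4 kcal/mol at ωB97M-V/def2-TZVP. Shift by shift, with B3LYP-D3(BJ)/def2-SVP as the reference, M06-2X/6-31G(d)//B3LYP-D3(BJ)/def2-SVP gives a barrier, counted from the separated molecules, that is 3.8 kcal/mol higher, in electronic energy in the gas phase. Next, with B3LYP-D3(BJ)/def2-SVP as the reference, M06-2X/6-311+G(d,p)//B3LYP-D3(BJ)/def2-SVP gives a barrier, counted from the separated molecules, that is 5.8 kcal/mol higher, in electronic energy in the gas phase. Finally, with B3LYP-D3(BJ)/def2-SVP as the reference, ωB97X-D/def2-TZVP//B3LYP-D3(BJ)/def2-SVP gives a barrier, counted from the separated molecules, that is 8.2 kcal/mol higher, in electronic energy in the gas phase.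

Where does the step lead?

The step has a reaction energy of -42.5 kcal/mol between the minima at the two ends of the path, in electronic energy at ωB97M-V/def2-TZVP//B3LYP-D3(BJ)/def2-SVP in the gas phase.

The same path shows a reaction energy of -40.8 kcal/mol between the minima at the two ends of the path, in electronic energy at B3LYP-D3(BJ)/def2-SVP in the gas phase.

The two sides show a reaction energy of -47.2 kcal/mol between the separate, relaxed molecules of the two sides, in electronic energy at ωB97M-V/def2-TZVP//B3LYP-D3(BJ)/def2-SVP in the gas phase.

The blind forecast of -32.0 kcal/mol for the reaction energy in electronic energy between the separate, relaxed molecules of the two sides at ωB97M-V/def2-TZVP//B3LYP-D3(BJ)/def2-SVP in the gas phase turned out 15.2 kcal/mol too high.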